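`FC(F)(F)/[CH:9]=[CH:2]/[CH:7]=[CH2:6].C1CC1[CH:3]=[O:4]`

Take the ring of six reacting atoms at the saddle point, C9, C2, C7, C6, C3 and O4, and you can trace it on the drawing: `FC(F)(F)/[CH:9]=[CH:2]/[CH:7]=[CH2:6].C1CC1[CH:3]=[O:4]>>FC(F)(F)[C@H:9]1[CH:2]=[CH:7][CH2:6][C@@H:3](C2CC2)[O:4]1`. The step drawn here, read from left to right, is a hetero-Diels-Alder reaction of a diene with a heterodienophile. What are the two molecules? The diene is `[CH2:6]=[CH:7]/[CH:2]=[CH:9]/C(F)(F)F`: C6 is its methylene end, C9 at the far end carries the trifluoromethyl group, and its double bonds are C6-C7 and C2-C9, joined through C7-C2. The heterodienophile is `[O:4]=[CH:3]C1CC1`, an aldehyde: C3 bears a hydrogen and the cyclopropyl group and is double-bonded to O4. The saddle point has an endo shape, with cyclopropyl as the reference group. Which bonds change, then? Two bonds form, C6-C3 and C9-O4. You will see C6-C7 drop to a single bond, C2-C9 drop to a single bond and C3-O4 drop to a single bond, while C7-C2 rises to a double bond. And what is new in the product, `FC(F)(F)[C@H:9]1[CH:2]=[CH:7][CH2:6][C@@H:3](C2CC2)[O:4]1`? Its new ring holds O4 between C9 and C3: C9 bears the trifluoromethyl group and O4, and C3 bears the cyclopropyl group, O4 and C6. Both barriers count from the separated molecules, at B3LYP-D3(BJ)/def2-SVP in the gas phase, with geometries and harmonic frequencies of that level; in this class two molecules meet at the saddle point. The energy that vibrations keep at absolute zero, the zero-point energy, differs between starting point and saddle point: that difference is added to the electronic barrier. +1.7 kcal/mol: that is the correction of this step, whose barrier is 25.4 kcal/mol in electronic energy and 27.1 kcal/mol with zero-point energy. +2.0 kcal/mol is the median correction over 630 of the class's steps, and +1.4 kcal/mol to +2.5 kcal/mol holds four in five of them; the step told here lies inside that range. With only the electronic barrier of a further step in hand: add 2.0 kcal/mol, keep 0.6 kcal/mol as margin; at least four of five counted steps lay inside. Here: 25.4 kcal/mol plus 2.0 kcal/mol makes 27.4 kcal/mol, against 27.1 kcal/mol computed: 0.3 kcal/mol apart, inside the margin.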